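`N#CC/[CH:5]=[CH:1]\[CH2:4][O:2][CH:6]=[CH2:8]>>N#CC[C@@H:5]([CH2:8][CH:6]=[O:2])[CH:1]=[CH2:4]`

`CC(C)(C)/[CH:5]=[CH:1]\[CH2:4][O:2][CH:6]=[CH2:8]>>CC(C)(C)[C@H:5]([CH2:8][CH:6]=[O:2])[CH:1]=[CH2:4]`

Each of the two reactions drawn here, read from left to right, is a Claisen-type [3,3]-sigmatropic rearrangement of an allyl vinyl or allyl aryl ether, sulfide or amine.

In the cyanomethyl member and the tert-butyl member alike, the reacting atoms make up one unbroken chain. C8 and C6 form a vinyl group, and C6 is bonded to the ether oxygen O2. O2 is bonded to the methylene carbon C4, and C4 is bonded to C1, which is joined by a double bond to C5. Each reactant is an ether with a vinyl group on one side of O2 and a substituted allyl group on the other. In both reactions one new carbon-carbon bond, C8-C5, forms between the two ends of the chain, and the carbon-oxygen bond O2-C4 breaks in the same step. Along the chain, C6-O2 rises to a double bond, C4-C1 rises to a double bond, C8-C6 drops to a single bond and C1-C5 drops to a single bond. The one group changed from one member to the other stands on C5: a cyanomethyl group in the cyanomethyl member, a tert-butyl group in the tert-butyl member. C5 gains a bond, so this group sits directly on a reacting atom. Each product is an aldehyde, with C6 as its carbonyl carbon and O2 as its oxygen. C8 links C6 to C5, and C5 carries the changed group, a hydrogen and the new vinyl group made of C1 and C4.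

Two barriers that lie 1.0 kcal/mol or less apart count as too close to call; the energies at both levels rest on the geometries optimised at B3LYP-D3(BJ)/def2-SVP; the zero of both barriers is the reactant at its lowest located minimum; every barrier below is an electronic energy in the gas phase.

For the cyanomethyl member the barrier at B3LYP/def2-SVP is 31.6 kcal/mol, for the tert-butyl member it is 34.1 kcal/mol; between the two lies a gap of 2.5 kcal/mol, the cyanomethyl member being the lower.

The cyanomethyl member comes to a barrier of 27.8 kcal/mol at B3LYP-D3(BJ)/def2-SVP, the tert-butyl member to one of 29.3 kcal/mol; the gap is 1.5 kcal/mol, and the lower barrier is the cyanomethyl member's.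

The change from B3LYP/def2-SVP to B3LYP-D3(BJ)/def2-SVP moves the cyanomethyl member's barrier by -3.8 kcal/mol and the tert-butyl member's by -4.8 kcal/mol: the gap (the tert-butyl member's barrier less the cyanomethyl member's) goes from +2.5 kcal/mol to +1.5 kcal/mol and so moves by 1.0 kcal/mol.

Taking the counted pairs of the class together, 1,500 pairs of 1,538 reactions, the median size of a barrier's move is 3.3 kcal/mol, that of a gap's move 0.5 kcal/mol; 1.0 kcal/mol or less is the move of eight gaps in ten; among the 877 pairs with a called gap at B3LYP/def2-SVP the order is the same at B3LYP-D3(BJ)/def2-SVP for 732, the other way round for none and too close to call for 145; the count takes in this pair too.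

For a further pair of this class, take the gap at B3LYP/def2-SVP as the estimate of the gap at B3LYP-D3(BJ)/def2-SVP, usually to within 1.0 kcal/mol; the barriers themselves move at least twice as far: 3.3 kcal/mol in the median against 0.5 kcal/mol; the 1.0 kcal/mol comes from the spread of the gaps' moves and says nothing of the error of either level.

This pair's own move of the gap, 1.0 kcal/mol, lies within the 1.0 kcal/mol that covers eight cases of ten; the cyanomethyl member has the lower barrier at B3LYP/def2-SVP and at B3LYP-D3(BJ)/def2-SVP alike: the order holds.

How often such an estimate holds was counted on some computed cases of the class; for further cases it may hold less often.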